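`n1ccc(C(=O)NN[C:4](=[O:2])[C:7](=[O:3])[NH:1][c:5]2ccc(cc2[OH:6])Cl)cc1`

We begin at the bond C7-N1 in `n1ccc(C(=O)NN[C:4](=[O:2])[C:7](=[O:3])[NH:1][c:5]2ccc(cc2[OH:6])Cl)cc1`. The motion is a turn about the carbon-nitrogen bond of an N-aryl amide. On the board, C7 carries O3 and joins C4, which carries O2, while N1 carries H1 and reaches the ring through C5, and the hydroxyl on the ring atom beside C5 carries H6. The neural network potential OrbMol v2 provided both geometries and energies.

The forecaster saw the structures, the kind of step and a remark on the starting form, and no number. It reasoned that the neighbouring carbonyl at C4 made C7 electron-poor and strengthened donation from the nitrogen lone pair, while the aryl ring competed for that same pair, and it judged that the two effects roughly cancelled. It pictured an especially well-stabilised start, with the aryl group beside O3, H1 toward O2, and the ring lying nearly flat with H6 given to O3. Rotation, it thought, broke these contacts and removed the amide resonance, which added to the intrinsic cost. At the end it saw H1 facing O3, the aryl group crowding the C4 carbonyl side, and a twisted ring whose hydroxyl could only partly recover by reaching O2. It also took the lost double-bond character at the saddle to stretch C7-N1.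

Barriers count from the starting minimum, as gas-phase electronic energy, except where stated. We find a barrier of 17.8 kcal/mol in electronic energy. The barrier is that of a single starting conformer. For the barrier in electronic energy the forecast came to 18.0 kcal/mol, 0.2 kcal/mol too high. Just one of the two ways over the top was followed. On the same board we write a barrier of 17.3 kcal/mol in free energy (298 K, one atmosphere, Grimme's treatment of low modes), beside a barrier of 14.3 kcal/mol in electronic energy for the way back. C7-N1 comes to 1.42 Å in the transition structure, against 1.35 Å before the turn and 1.35 Å after the turn, and the forecast of 1.42 Å for the axis at the transition state met the computed value. The total of the bond angles around N1 reads about 340° at the saddle point, against 359° before the turn and 356° after the turn. The torsion O3-C7-N1-H1 is about 175° before the turn, 75° in the transition state and about 0° after the turn. The torsion O3-C7-N1-C5 reads -57° at the transition state, against about 5° before the turn and about -155° after the turn. At the saddle point both groups on N1 lean toward O3, one on each face of the carbonyl plane. Who holds O3 as we go over? The side of O3 is held by C5 before the turn and by H1 after the turn. Which hydrogen sits beside O2? The contact H1···O2 passes from 2.2 Å before the turn to 3.4 Å in the transition structure and to 3.9 Å after the turn, and the contact H6···O2 measures 2.1 Å at the saddle, against 3.8 Å before the turn and 1.9 Å after the turn. A turn about C4-C7 comes with the motion, and the tilt about C4-C7, counted from flat, moves from about 0° through about 15° at the transition state to about 35°. A turn about N1-C5 comes with the motion. C7-C4 stays at 1.53 Å throughout, and C7-O3 passes from 1.21 Å through 1.20 Å in the transition structure to 1.21 Å. Counted from the start, the final form is 3.5 kcal/mol higher in electronic energy, and for the end minus the start in electronic energy the guess was 6.0 kcal/mol, 2.5 kcal/mol too high. The free energy of the step at 298 K comes to 4.2 kcal/mol. OrbMol v2 approximates ωB97M-V in def2-TZVPD.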